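`[CH3:1][OH:6].COC[C:2](c1cccc(Cl)c1)=[O:8]`

On the ketone side, the carbonyl carbon C2 carries a chlorophenyl ring and a methoxymethyl group, and O8 is its oxygen. On the alcohol side, C1 carries H1 and two further hydrogens, and its oxygen O6 carries H6. As drawn, the reaction is `[CH3:1][OH:6].COC[C:2](c1cccc(Cl)c1)=[O:8]>>[CH2:1]=[O:6].COC[C@H:2](c1cccc(Cl)c1)[OH:8]`.

As drawn, from left to right, this step is an uncatalysed transfer of two hydrogens from an alcohol to a carbonyl group.

Reading the two sides against each other, H1-C1 and O6-H6 break, while H1-C2 and H6-O8 form. C2-O8 drops to a single bond and C1-O6 gains double-bond character. So H1 ends up on C2, H6 ends up on O8, and the ketone becomes a secondary alcohol.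

From the structures alone, the forecaster reasoned that both hydrogens would travel through one cyclic arrangement of C1, H1, C2, O8, H6 and O6, and that the path would have a single transition state and run in one stage. The forecaster argued that methanol would be a weak hydride donor. It reasoned that the lack of any metal or acid on the carbonyl would make the step demanding. The forecaster expected H1 to detach from C1 before it was firmly bonded to C2. It thought that H1-C1 would have to lengthen before C2 could bond to H1. The forecaster thought the proton shift between the two oxygens would be easier and more advanced. It concluded that the transition state would be late.

Now the calculation. Barriers are counted from the complex of the two partners; unless something else is named they are given in electronic energy, in the gas phase, at B3LYP-D3(BJ)/def2-SVP. For the bonds, by bond order is meant the Wiberg bond order in the IAO basis.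

Start with H1-C2 and H6-O8: at 24% of the stretch of the path in which the bonds change the electronic energy at B3LYP-D3(BJ)/def2-SVP in the gas phase is 18.4 kcal/mol above the complex of the two partners, with H1-C2 at 1.69 Å (bond order 0.11), H6-O8 at 1.47 Å (0.17), H1-C1 at 1.12 Å (0.83), O6-H6 at 0.99 Å (0.71).

Where does the transition state lie? The transition state lies at 45% of the stretch of the path in which the bonds change. As to its place, the blind forecast that the transition state would be late does not hold: judged by how far the bond changes have come, the transition state is central.

The climb to that point comes out as a barrier of 32.5 kcal/mol in electronic energy above the complex of the two partners at B3LYP-D3(BJ)/def2-SVP in the gas phase. Right beside it stands a barrier of 36.9 kcal/mol in electronic energy above the complex of the two partners at ωB97M-V/def2-TZVP//B3LYP-D3(BJ)/def2-SVP in the gas phase. The blind forecast of 45.0 kcal/mol for the barrier in electronic energy above the complex of the two partners at B3LYP-D3(BJ)/def2-SVP in the gas phase came out 12.5 kcal/mol too high.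

The blind forecast that the path would run in one stage holds: the path runs in one stage.

Do the bonds change together or one after the other? Along the path H6-O8 and H1-C2 change together. On the sequence at H1, the blind forecast that H1-C1 would change before H1-C2 along the path stays open: the calculation does not settle it.

Turn now to H1-C1 and O6-H6: at 96% of the stretch of the path in which the bonds change the electronic energy at B3LYP-D3(BJ)/def2-SVP in the gas phase is 19.5 kcal/mol above the complex of the two partners, with H1-C2 at 1.11 Å (bond order 0.84), H6-O8 at 0.98 Å (0.78), H1-C1 at 1.81 Å (0.08), O6-H6 at 1.73 Å (0.09).

The point at 96% of that stretch is not the path's end: its energy stands 11.9 kcal/mol above the minimum at the product end of the path. The calculation gives a reaction energy of 7.6 kcal/mol in electronic energy between the minima at the two ends of the path at B3LYP-D3(BJ)/def2-SVP in the gas phase.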